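The drawn structures come before any claim about them: `O=C(O)CC[C@H]1CCC[C@@H]2[C@@H](/C=C/[C@H](COc3ccccc3)[OH:6])[C@H](O)C[C@@H]2O1.CC(C)[C:5](=O)[n+:9]1ccc(N2CCCC2)cc1.CC(C)C(=O)[O-:3]>>CC(C)[C:5](=O)[O:6][C@H](/C=C/[C@@H]1[C@H]2CCC[C@H](CCC(=O)O)O[C@H]2C[C@H]1O)COc1ccccc1.CC(C)C(=O)[OH:3].c1c[n:9]ccc1N1CCCC1`. What happens here is an acyl transfer from an acyl pyridinium ion to an alcohol, with a carboxylate taking the proton. What can be read off the drawing? O6 and H6 make up the hydroxyl group of the substrate, on the carbon that bears the phenoxymethyl group and the alkene. C5 is the carbonyl carbon of the isobutyryl pyrrolidinopyridinium, bonded to the ring nitrogen N9, which bears the positive charge. O3 is the charged oxygen of the isobutyrate. O6-C5 forms and H6-O3 forms, while C5-N9 breaks and O6-H6 breaks.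

What can be said from this alone? The forecaster saw the structures, the bonds that change, the method and what was asked, but no number. How high should the barrier be? The forecaster reasoned that the acyl pyridinium ion would be a very good electrophile. It expected charge neutralisation to give a strong driving force. The forecaster argued that the pyrrolidino group would stabilise the cation and reduce its electrophilicity. It expected the isopropyl group and the substituents on the carbinol to hinder the approach. The forecaster thought the ion pair would be strongly stabilised. It also argued that the carboxylate would have to stay near the hydroxyl group during the approach of O6 to C5. The forecaster concluded that these factors, set against one another, would fix a single figure for the barrier.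

What should the transition state look like? The forecaster pictured something close to a tetrahedral adduct. It reasoned that an unassisted alcohol oxygen would be a poor nucleophile, so deprotonation should run ahead of attack or alongside it. The forecaster argued that the isobutyrate would be a strong base in the gas phase. It expected the hydroxyl group to become more acidic with O6 bonding to C5. The forecaster therefore expected O6-H6 to be stretched beyond its normal length. It expected O6-C5 to be substantially formed and longer than a normal single bond, since the pyridine should not have departed entirely.

What has to be known now is the energy, and after it the lengths. Behind energies and coordinates stands OrbMol v2 (a neural network potential). The potential was built to copy ωB97M-V/def2-TZVPD. A small network trained on related steps at the potential's target DFT level corrected the electronic energies. Gas-phase electronic energy is meant, measured from the minimum at the start of the path; at the reactant end the molecules form one complex.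

How high is the barrier? The calculation arrives at a barrier that comes to 4.7 kcal/mol. The blind forecast of 13.0 kcal/mol for the barrier ended up 8.3 kcal/mol too high. What energy separates the two sides? For the step as drawn there is an energy change of -20.2 kcal/mol from the first minimum to the last, with the products together as one complex. The barrier starts from a single conformer and arrangement of the partners, and a lower one may exist.

Now the geometry, bond by bond. The Wiberg bond orders stem from GFN2-xTB. How long is the bond from O6 to H6? The calculation yields O6-H6 of length 1.00 Å at the start of the path and an O6-H6 distance of 1.11 Å at the transition state. The guess of 1.20 Å for O6-H6 ended up 0.09 Å too long. And how close is O3 to H6? The optimised structure has H6-O3 at 1.32 Å at the saddle point and an H6-O3 distance of 0.98 Å at the path's product end. Around H6 the saddle point carries a bond order of 0.51 for O6-H6 in the transition state and a bond order of 0.30 for H6-O3.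

What of the nitrogen? C5 and N9 show C5-N9 of length 1.49 Å at the path's start and a C5-N9 distance of 1.54 Å in the transition structure. That bond carries a bond order of 0.80 for C5-N9.

What remains is the new bond at C5. It has a bond order of 0.32 for O6-C5. And its length? Computed geometries give O6-C5 at 1.36 Å at the product end and an O6-C5 distance of 1.92 Å in the transition structure. The guess of 1.65 Å for O6-C5 ended up 0.27 Å too short. Zero-point energy is left out of the electronic energies, and a hydrogen moves in this step. The drawing leaves out a hydrogen bond from a hydroxyl hydrogen that stays on its atom to an oxygen (two bonds from O3), present at all three points. The path ends with the pyridine off the carbon, and a shallow adduct in between cannot be ruled out at the reference level.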